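`C[C:9]1(C)[S:1][CH:6]=[CH:3][CH:8]=[C:2]1c1cccc(C#N)c1`

S1-C9 is the bond that has to break in `C[C:9]1(C)[S:1][CH:6]=[CH:3][CH:8]=[C:2]1c1cccc(C#N)c1>>C[C:9](C)=[C:2](c1cccc(C#N)c1)/[CH:8]=[CH:3]\[CH:6]=[S:1]`, and no pair of atoms that stands unbonded in the ring has to be joined. The step drawn here, read from left to right, is a six-electron ring opening of a 2H-thiopyran, in which the bond from sulfur to the saturated ring carbon breaks, to an open-chain thiocarbonyl compound with a cis middle double bond. The starting molecule `C[C:9]1(C)[S:1][CH:6]=[CH:3][CH:8]=[C:2]1c1cccc(C#N)c1` is a six-membered ring of one sulfur and five carbons. S1 is bonded to C6 and to C9. C9 is the saturated carbon: besides S1 and C2 it carries two methyl groups. C2 carries the aryl group, a benzene ring with a cyano group meta to the point of attachment, and a double bond joins C2 to C8. C8, C3 and C6 each carry one hydrogen, and C3 and C6 share the other double bond of the ring. In the open chain `C[C:9](C)=[C:2](/[CH:8]=[CH:3]\[CH:6]=[S:1])c1cccc(C#N)c1`, S1-C6, C8-C3 and C9-C2 each rise to a double bond, while C2-C8 and C3-C6 each drop to a single bond. S1 now ends the chain, bonded to C6 alone, and C9 at the other end is an alkene carbon bearing its two methyl groups. Electronic energies in the gas phase, barriers from the reactant at its lowest located minimum; both levels on geometries from B3LYP-D3(BJ)/def2-SVP. Between B3LYP-D3(BJ)/def2-SVP and B3LYP-D3(BJ)/def2-TZVP this step's barrier moves by +0.3 kcal/mol: from 22.8 kcal/mol to 23.1 kcal/mol. Computed alike, 290 steps of its class show a median move of +0.3 kcal/mol; eight of ten of those steps lie between +0.1 kcal/mol and +0.7 kcal/mol: this step lies inside that span. A small median move, +0.3 kcal/mol: the allowance is what to mind; on a next step computed alike the B3LYP-D3(BJ)/def2-SVP barrier and the class's median together estimate the barrier that B3LYP-D3(BJ)/def2-TZVP would give, allowance 0.4 kcal/mol: it held in eight of ten or more of these steps. By themselves this step's two barriers differ by 0.3 kcal/mol; after the median is added the sum, 23.1 kcal/mol, stands 0.0 kcal/mol away, within the allowance. This step is itself among the 290 steps counted. On the same geometries the more reliable ωB97M-V/def2-TZVP gives this step a barrier of 30.8 kcal/mol.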